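Notes to self on the azide and the diene. The azide is `COC(=O)[N:7]=[N+:8]=[N-:6]`. As drawn, N7 carries the ester group, N8 sits in the middle with the formal plus charge, and N6 is the bare terminal nitrogen with the formal minus charge. The alkene partner is `C=CC[CH:9]=[CH2:1]`. C9 carries the allyl chain and C1 is a plain methylene end. A second double bond stands at the other end of the chain, and it is drawn unchanged in both products.

So the two ends of the azide meet two different alkene carbons, and there are two ways to line them up. One way is `COC(=O)[N:7]=[N+:8]=[N-:6].C=CC[CH:9]=[CH2:1]>>C=CC[C@@H:9]1[N:6]=[N:8][N:7](C(=O)OC)[CH2:1]1`, the path with the substituted carbon at the terminal nitrogen: N7-C1 forms and N6-C9 forms. The other way is `COC(=O)[N:7]=[N+:8]=[N-:6].C=CC[CH:9]=[CH2:1]>>C=CC[C@H:9]1[N:7](C(=O)OC)[N:8]=[N:6][CH2:1]1`, the path with the substituted carbon at the substituted nitrogen: N7-C9 forms and N6-C1 forms. Either way two bonds form and a triazoline ring of five atoms closes, with the allyl chain on C9 and the ester group on N7. N7-N8 drops to a single bond, and the alkene bond between C1 and C9 drops to a single bond as well. The two products differ in one thing: what C9 is bonded to in the ring.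

Which way round should the azide add? From the structures the forecaster reasoned that the ester group would draw electron density out of the azide. The forecaster expected that the filled pi orbital of the alkene would pair with the empty pi orbital of the azide. The forecaster thought that the filled orbital would have its larger lobe on C1 and that the empty orbital would have its larger lobe on N6. Matching those two lobes would join N6 to C1 and would force N7 onto C9. The forecaster judged that this lineup would bring the allyl chain and the ester group close at some cost. The forecaster expected that the orbital preference would outweigh that cost and that the path with the substituted carbon at the substituted nitrogen would have the lower barrier by a definite gap.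

The level is ωB97M-V/def2-TZVP//B3LYP-D3(BJ)/def2-SVP in the gas phase, the energies are given in electronic energy and a barrier is counted from the separated molecules, unless something else is named. The blind forecast that the substituted carbon at substituted nitrogen path would have the lower barrier holds: the barrier in electronic energy above the separated molecules at ωB97M-V/def2-TZVP//B3LYP-D3(BJ)/def2-SVP in the gas phase on the substituted carbon at substituted nitrogen path, 18.8 kcal/mol, is lower than that on the substituted carbon at terminal nitrogen path, 19.9 kcal/mol. On the size of the gap, the blind forecast of 2.0 kcal/mol for the gap by which the substituted carbon at substituted nitrogen path would lie below the other, both barriers taken in electronic energy above the separated molecules at ωB97M-V/def2-TZVP//B3LYP-D3(BJ)/def2-SVP in the gas phase, came out 0.9 kcal/mol too large, which counts as a hit.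

Now the saddle points themselves. A convention for what comes next: bond orders are Wiberg bond orders in the IAO basis and charges are IAO charges, at B3LYP-D3(BJ)/def2-SVP. Start with the lineup that puts C9 on N6. The reacting atoms at this saddle point form a ring of five atoms, and N7-C1 at the transition state of the substituted carbon at terminal nitrogen path, 2.17 Å, and N6-C9, 2.16 Å, are about the same. Now the lineup that puts C9 on N7. Again the reacting atoms form a ring of five atoms, and N7-C9 at the transition state of the substituted carbon at substituted nitrogen path, 2.21 Å, is longer than N6-C1, 2.14 Å. As for position on the path, the transition state is early in both paths.

Now the two barriers side by side. The barrier in electronic energy above the separated molecules at ωB97M-V/def2-TZVP//B3LYP-D3(BJ)/def2-SVP in the gas phase of the substituted carbon at terminal nitrogen path lies 1.1 kcal/mol above that of the substituted carbon at substituted nitrogen path. The substituted carbon at substituted nitrogen path is favoured over the substituted carbon at terminal nitrogen path, of the paths computed.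

What differs between the two saddle points? Start with the nitrogen that bears the ester group: the charge on N7 at the transition state of the substituted carbon at substituted nitrogen path, -0.23 e, and that at the transition state of the substituted carbon at terminal nitrogen path, -0.22 e, are about the same. At N6 the pair is -0.11 e on N6 at the transition state of the substituted carbon at substituted nitrogen path and -0.13 e on N6 at the transition state of the substituted carbon at terminal nitrogen path. Then the alkene carbons, which carry -0.05 e on C9 at the transition state of the substituted carbon at substituted nitrogen path and -0.30 e on C1. The other saddle point has -0.13 e on C9 at the transition state of the substituted carbon at terminal nitrogen path and -0.23 e on C1.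

Next the two products, each set against the separated starting molecules: the reaction energy in electronic energy between the separate, relaxed molecules of the two sides at ωB97M-V/def2-TZVP//B3LYP-D3(BJ)/def2-SVP in the gas phase on the substituted carbon at substituted nitrogen path, -33.6 kcal/mol, and that on the substituted carbon at terminal nitrogen path, -33.0 kcal/mol, are about the same.

One check on the barriers remains, from the geometry's own functional: the barrier in electronic energy above the separated molecules at B3LYP-D3(BJ)/def2-SVP in the gas phase on the substituted carbon at terminal nitrogen path, 12.4 kcal/mol, is higher than that on the substituted carbon at substituted nitrogen path, 11.1 kcal/mol.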